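The trifluoroacetyl member: `C[C@:3]1([CH:5]=O)[CH:1]=[CH:2][CH:9]=[C:4]1C(=O)C(F)(F)F>>C[C:3]1=[C:4](C(=O)C(F)(F)F)[CH:9]=[CH:2][C@@H:1]1[CH:5]=O`

The chloro member: `C[C@@:3]1([CH:5]=O)[CH:1]=[CH:2][CH:9]=[C:4]1Cl>>C[C:3]1=[C:4](Cl)[CH:9]=[CH:2][C@H:1]1[CH:5]=O`

Taken from left to right as drawn, the one reaction is a [1,5]-sigmatropic shift of an acyl group around a cyclopentadiene ring and so is the other.

Both reactions share one frame: a five-membered carbon ring carrying a methyl group and a formyl group. On the left-hand side of each, C3 holds the methyl group and the formyl group side by side, with C5 as the formyl carbon, and the ring double bonds are C1-C2 and C9-C4. On the right-hand side, the formyl group stands on C1 next to a hydrogen, and C3 has the methyl group as its one substituent. The new bond is C5-C1, and C5-C3 is gone. The ring double bonds on the right are C3-C4 and C2-C9, leaving C1-C2 and C9-C4 as single bonds. One group separates the two reactions: C4 carries a trifluoroacetyl group, joined through its carbonyl carbon, in the trifluoroacetyl member and a chlorine atom in the chloro member. On both sides that group stands on C4, a ring atom whose own ring bonds change. C4 is next to C3, the carbon that holds the formyl group on the left. On the right, C3 stands between C4 and C1, the carbon that holds the formyl group there.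

Neither the level nor the medium changes: each number is a reaction energy at B3LYP-D3(BJ)/def2-SVP in the gas phase; both reaction energies are defined alike: the difference between the reactant and the product, each at its lowest located minimum, with the left-hand side subtracted; which member has the lower, that is the more negative, reaction energy is said only for differences above 1.0 kcal/mol; structures are not part of the comparison: reactants and products are those of B3LYP-D3(BJ)/def2-SVP, and so are the harmonic frequencies; the zero-point-corrected energy of a molecule is its electronic energy together with what its harmonic vibrations hold at absolute zero.

The trifluoroacetyl member has a reaction energy of 1.5 kcal/mol in electronic energy, the chloro member one of -1.4 kcal/mol: the chloro member is lower in reaction energy by 2.9 kcal/mol.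

The trifluoroacetyl member's reaction energy in the zero-point-corrected energy amounts to 1.1 kcal/mol, the chloro member's to -1.7 kcal/mol; the difference comes to 2.8 kcal/mol, and the lower value belongs to the chloro member.

Subtracting the trifluoroacetyl member's reaction energy from the chloro member's gives the energy of a formal exchange: the chloro member's reaction forwards, the trifluoroacetyl member's backwards.

As the kind of energy changes, the trifluoroacetyl member's reaction energy shifts by -0.4 kcal/mol, the chloro member's by -0.3 kcal/mol; the difference between the two changes by 0.1 kcal/mol, from -2.9 kcal/mol to -2.8 kcal/mol.

In this class, where 126 pairs of 121 reactions are counted, the median shift of a reaction energy is 0.2 kcal/mol in size, the median change of a difference 0.1 kcal/mol; eight in ten differences change by 0.2 kcal/mol or less; for the 60 pairs that can be ranked in electronic energy, the ranking in the zero-point-corrected energy is the same in 56, reversed in none and too close to call in 4; this pair was itself counted.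

If the pair is a new one of this class, the difference in electronic energy serves as the estimate in the zero-point-corrected energy, to within 0.2 kcal/mol eight times out of ten; in 56 of the 60 ranked pairs the lower member stays the same; the 0.1 kcal/mol of a difference compares with 0.2 kcal/mol for a reaction energy on its own: at least double; the 0.2 kcal/mol reflects how the differences scatter, not how accurate the harmonic treatment is.

This pair's own difference changes by 0.1 kcal/mol between the two settings, within the rule's 0.2 kcal/mol; in electronic energy as in the zero-point-corrected energy, the lower reaction energy belongs to the chloro member.

How often such an estimate holds was counted on some computed cases of the class; for further cases it may hold less often.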